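Let us put the step on the board, `CO[Si](OC)(OC)[C@@H:4]([O:8][CH:2]=[CH2:9])[CH:6]=[CH2:5]>>CO[Si](OC)(OC)/[CH:4]=[CH:6]\[CH2:5][CH2:9][CH:2]=[O:8]`, and mark what has to happen: C9-C5 has to form and O8-C4 has to break. Reading along the chain, O8 links C4 to C2, and C2 carries the methylene end C9. C4 also carries the silicon with its three methoxy groups, plus the vinyl unit C6 and C5. Follow the electrons around and C2-O8 rises to a double bond, which gives the aldehyde of the product. C4-C6 rises to a double bond next to the silicon. C9-C2 drops to a single bond, and so does C6-C5. The atoms O8, C2, C9, C5, C6 and C4 make up a ring of six atoms, and in the calculation they lie as a boat at the saddle point.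

As drawn, from left to right, this step is a Claisen-type [3,3]-sigmatropic rearrangement of an allyl vinyl or allyl aryl ether, sulfide or amine.

So how high is that saddle point? Which kind of energy do we mean when we quote it? And how far does the figure move when we keep the geometries and change the level?

For our starting line, what follows is electronic energy at ωB97M-V/def2-TZVP on geometries from B3LYP-D3(BJ)/def2-SVP in the gas phase, with each barrier counted from the reactant at its lowest located minimum, wherever nothing else is named. The saddle point then stands at a barrier of 32.4 kcal/mol at ωB97M-V/def2-TZVP//B3LYP-D3(BJ)/def2-SVP in the gas phase, in electronic energy, above the reactant at its lowest located minimum.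

Now we walk through the kinds of energy. With the vibrations at zero point included, the board carries a barrier of 31.8 kcal/mol at ωB97M-V/def2-TZVP//B3LYP-D3(BJ)/def2-SVP in the gas phase, in electronic energy with zero-point energy, above the reactant at its lowest located minimum. The next entry is a barrier of 31.2 kcal/mol at ωB97M-V/def2-TZVP//B3LYP-D3(BJ)/def2-SVP in the gas phase, in enthalpy, above the reactant at its lowest located minimum.

The free energy of activation is the difference in Gibbs free energy between the saddle point and the reactant, the quantity that enters the rate constant of the step.

We write it first as a barrier of 33.7 kcal/mol at ωB97M-V/def2-TZVP//B3LYP-D3(BJ)/def2-SVP in the gas phase, in free energy (harmonic, 1 atm), above the reactant at its lowest located minimum. A different treatment of the low modes gives a barrier of 32.9 kcal/mol at ωB97M-V/def2-TZVP//B3LYP-D3(BJ)/def2-SVP in the gas phase, in free energy (low modes after Grimme, 1 atm), above the reactant at its lowest located minimum.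

Now for the standard state. The harmonic entry becomes a barrier of 33.7 kcal/mol at ωB97M-V/def2-TZVP//B3LYP-D3(BJ)/def2-SVP in the gas phase, in free energy (harmonic, 1 M), above the reactant at its lowest located minimum. Its partner with the low modes treated apart is a barrier of 32.9 kcal/mol at ωB97M-V/def2-TZVP//B3LYP-D3(BJ)/def2-SVP in the gas phase, in free energy (low modes after Grimme, 1 M), above the reactant at its lowest located minimum.

Let us leave the kind of energy there and hold the structures still while the level changes. The barrier in electronic energy above the reactant at its lowest located minimum in the gas phase, always with the saddle point and the minima on both sides as optimised at B3LYP-D3(BJ)/def2-SVP, comes to 24.4 kcal/mol at B3LYP-D3(BJ)/def2-SVP, 27.8 kcal/mol at B3LYP/6-31G(d), 32.4 kcal/mol at ωB97X-D/def2-SVP and 32.4 kcal/mol at ωB97M-V/def2-TZVP.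

We take the level of the geometries as our reference for each comparison. From B3LYP-D3(BJ)/def2-SVP to B3LYP/6-31G(d)//B3LYP-D3(BJ)/def2-SVP the barrier, counted from the reactant at its lowest located minimum, rises by 3.4 kcal/mol; both barriers are in electronic energy in the gas phase. Likewise, from B3LYP-D3(BJ)/def2-SVP to ωB97X-D/def2-SVP//B3LYP-D3(BJ)/def2-SVP the barrier, counted from the reactant at its lowest located minimum, rises by 8.0 kcal/mol; both barriers are in electronic energy in the gas phase.

Where does the step lead? The path carries a -24.0 kcal/mol reaction energy at B3LYP-D3(BJ)/def2-SVP in the gas phase, in electronic energy, between the minima at the two ends of the path. It also carries a -23.9 kcal/mol reaction energy at ωB97M-V/def2-TZVP//B3LYP-D3(BJ)/def2-SVP in the gas phase, in electronic energy, between the minima at the two ends of the path.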